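For the reaction `c1n2cc(nc2s[c:4]1[Cl:1])-c1ccc(F)c(c1)[N+]([O-])=O.n1[n-:9]ccc1>>c1(-c2cn3c(n2)s[c:4](c3)-[n:9]2nccc2)cc([N+]([O-])=O)c(F)cc1.[Cl-:1]`, how high does the barrier lie, and how long are C4-N9 and C4-Cl1 in the transition structure?

The forecaster could see the drawn structures and the bonds that change, and it could see no number of the calculation. In the substrate, C4 carries the chlorine and is bonded to sulfur in one five-membered ring of a fused bicycle, while the nitro group and the fluorine sit on a separate benzene ring. The pyrazolide bears its formal negative charge on N9. C4-N9 forms and C4-Cl1 breaks, and chloride is the second product. The step is an attack of an anionic nucleophile on an aromatic carbon that bears a halogen.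

The forecaster judged the site poorly activated. It reasoned that the fused ring system was electron-rich. The forecaster argued that the nitro group on the distant ring could not conjugate with C4 to take up the charge. It expected attack to push negative charge onto the carbon beside the bridgehead nitrogen, with only weak help from that nitrogen and from sulfur. The forecaster concluded that no stable adduct should form. It pictured one concerted displacement, with chloride leaving as N9 arrived. The forecaster thought the pyrazolide a fairly weak nucleophile. It expected ion-dipole contacts in the gas phase to bind the two partners well, and that binding should add to the barrier. The forecaster assumed that chloride as a good leaving group should keep the barrier in check.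

The forecaster reasoned that C4 would have to pyramidalize at the saddle point. It expected the weak nucleophile to need substantial bonding for chloride to leave, so N9 should stand close to C4 there. The forecaster expected C4-Cl1 to be clearly stretched at the transition state.

Turning to the energies, barriers count from the complex of both partners, as gas-phase electronic energy. The energies and geometries were taken from a neural network potential named OrbMol v2. The attack of N9 on C4 meets a barrier that comes to 24.9 kcal/mol. The blind forecast of 28.0 kcal/mol for the barrier ended up 3.1 kcal/mol too high. For the step as a whole, the computation yields a -24.4 kcal/mol reaction energy between the minima at either end, where the products lie together as one complex. Only one starting conformer and arrangement of the partners was followed.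

Now the bonds themselves. Wiberg bond orders and charges come from GFN2-xTB. The two changing bonds carry a bond order of 0.43 for C4-N9 at the transition state and a bond order of 0.95 for C4-Cl1. For the new bond, the optimised structures have C4-N9 measuring 1.39 Å at the end of the path and C4-N9 at 1.90 Å in the transition state. The forecast of 1.80 Å for C4-N9 lay 0.10 Å too short. The bond to chlorine stands with C4-Cl1 of length 1.72 Å at the path's start and C4-Cl1 at 1.76 Å in the transition structure. The forecast of 2.10 Å for C4-Cl1 turned out 0.34 Å too long. The potential was built to copy ωB97M-V/def2-TZVPD. A fit to DFT on related steps lowered the energy of the saddle point by three tenths of a kcal/mol.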